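What does the step `[CH2:3]=[S+:1][O-:4].C[C:2](C)=[CH:6]C=O>>C[C:2]1(C)[O:4][S:1][CH2:3][C@H:6]1C=O` make of its two molecules, and how does it stand within its class? Two methyl groups sit on C2 of `C[C:2](C)=[CH:6]C=O`, and C6, its double-bond partner, carries a hydrogen and a formyl group. The other molecule, `[CH2:3]=[S+:1][O-:4]`, has a methylene end at C3, doubly bonded to S1, and S1 carries O4; S1 bears the positive formal charge and O4 the negative one. As drawn, from left to right, this step is a 1,3-dipolar cycloaddition of a sulfine (a thiocarbonyl oxide) to an alkene. The product side holds one molecule, `C[C:2]1(C)[O:4][S:1][CH2:3][C@H:6]1C=O`. C3-C6 is a new bond, joining the methylene end to the carbon with the formyl group. O4-C2 is a new bond, joining the oxygen to the carbon with the two methyl groups. C3-S1 drops to a single bond, and C6-C2 drops to a single bond; no pair of bonded atoms comes apart. The product has a five-membered ring of C2, O4, S1, C3 and C6. S1 and O4 carry no formal charge there, and C6 is drawn with a defined configuration.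

Electronic energies in the gas phase are used throughout; each reaction energy is taken between the separate, relaxed molecules of the two sides; one set of geometries, optimised at B3LYP-D3(BJ)/def2-SVP, serves both levels. At B3LYP/def2-SVP this step's reaction energy is -34.2 kcal/mol; at B3LYP-D3(BJ)/def2-SVP it is -42.2 kcal/mol: a shift of -8.0 kcal/mol. For this class (512 counted steps), shifts run from -11.6 kcal/mol to -7.4 kcal/mol in eight cases of ten, with a median of -9.6 kcal/mol; among those counted, this step lies inside that span. For a further step of this class, the reaction energy at B3LYP-D3(BJ)/def2-SVP is estimated as the one at B3LYP/def2-SVP less 9.6 kcal/mol, give or take 2.2 kcal/mol (how far that span reaches from its median); it is the shift's spread that the margin measures: how near either level comes to the true value is another matter. For this step the rule yields -34.2 kcal/mol less 9.6 kcal/mol, that is -43.8 kcal/mol; the value computed at B3LYP-D3(BJ)/def2-SVP is -42.2 kcal/mol, 1.6 kcal/mol away, inside the margin. The def2-SVP basis is too small for the bonds of oxidised sulfur. This step's reaction energy is better taken from ωB97M-V/def2-TZVP, which on the same geometries gives -35.5 kcal/mol.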